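On seeing the structures, the forecaster thought of a fragmentation through a cyclic arrangement of the reacting atoms. The starting material is `C/C(N)=C/CC(O)O`, drawn with its labels as `C/[C:1](N)=[CH:9]/[CH2:7][CH:6](O)[OH:2]`. C6 carries two hydroxyl groups, and one of them is O2 with its hydrogen H2. C6 is joined to the methylene carbon C7, C7 to C9, and C9 is doubly bonded to C1, which bears a methyl and an amino group. The products are `[O:2]=[CH:6]O` and `[CH2:7]=[CH:9][CH:1](C)N`. To get there, C1-H2 forms, O2-H2 breaks and C6-C7 breaks. In the drawn structures C6-O2 rises to a double bond, C7-C9 rises to a double bond and C1-C9 drops to a single bond. H2, O2, C6, C7, C9 and C1 close the loop.

The forecaster reasoned that the groups present should make this fragmentation comparatively easy. It reasoned that the second hydroxyl group on C6 would stabilise the developing carbonyl, so that parting C6 from C7 should cost less. The amino group on C1 was thought to push into the double bond and make its shift cheaper, and the methyl group was expected to add a small further push. Against this, the forecaster argued that the bond reorganisation and the cyclic hydrogen transfer would keep the barrier from being low. Weighing the two sides, it expected a value in the middle-to-lower range of what a hydrocarbon case would need.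

For the geometry, the forecaster assumed that hydrogen transfers of this kind would be roughly midway. It reasoned that the bond from oxygen to hydrogen would be the stronger one, so it expected that bond to be only moderately stretched. The distance from H2 to C1 was expected to be still fairly long. Overall the forecaster judged that the transition state would be balanced between the two ends and would be central.

Now to the optimised saddle point, where the reacting atoms form a ring of six atoms. For the hydrogen on its way to carbon, the calculation finds C1-H2 at 1.46 Å at the transition state. The forecast of 1.45 Å for C1-H2 came out 0.01 Å too short, which counts as a hit. On the oxygen side the same structure has O2-H2 at 1.18 Å, starting from O2-H2 at 0.98 Å at the reactant end of the path. As to this second distance, the blind forecast of 1.20 Å for O2-H2 at the transition state came out 0.02 Å too long, which counts as a hit. The carbon-carbon bond of the ring comes out as C6-C7 at 2.23 Å.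

How far along is each bond? A word on definitions: charges are IAO charges and bond orders are Wiberg bond orders in the IAO basis, at B3LYP-D3(BJ)/def2-SVP. By that count, C1-H2 stands at 37% of its change in bond order at the transition state, and O2-H2 stands at 41% of its change in bond order. C6-C7 stands at 62% of its change in bond order. Over the set, the three forming and breaking bonds have made 47% of their change in bond order on average. On the position of the saddle point, the blind forecast that the transition state would be central holds: this is a central transition state.

What remains is the height of the climb. The convention is this: unless something else is named, an energy here is an electronic energy at ωB97M-V/def2-TZVP on geometries from B3LYP-D3(BJ)/def2-SVP in the gas phase, and a barrier is counted from the minimum at the reactant end of the path. The computed path has a 53.6 kcal/mol barrier in electronic energy above the minimum at the reactant end of the path at ωB97M-V/def2-TZVP//B3LYP-D3(BJ)/def2-SVP in the gas phase. The blind forecast of 36.0 kcal/mol for the barrier in electronic energy above the minimum at the reactant end of the path at ωB97M-V/def2-TZVP//B3LYP-D3(BJ)/def2-SVP in the gas phase came out 17.6 kcal/mol too low.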